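The bonds to be made and broken can be read from one member of this series, `[CH2:6]=[S+:2][O-:4].C[C:5](C)=[CH:1]C(F)F>>C[C:5]1(C)[O:4][S:2][CH2:6][C@@H:1]1C(F)F`. C6-C1 forms, and O4-C5 forms. C6-S2 drops to a single bond, and C1-C5 drops to a single bond. S2-O4 is drawn single on both sides of the arrow. Every pair of atoms joined in the starting molecules stays joined in the product, so the drawing shows no bond parted outright.

The three-atom partner is the same in all four members: `[CH2:6]=[S+:2][O-:4]`. In it the methylene carbon C6 is doubly bonded to S2, which carries a formal positive charge, and S2 is bonded to O4, which carries a formal negative charge. The chain C6, S2, O4 has two ends, and the double bond of `C[C:5](C)=[CH:1]C(F)F` has two ends as well. C6 is joined to C1, and O4 is joined to C5, so a ring closes. The product, `C[C:5]1(C)[O:4][S:2][CH2:6][C@@H:1]1C(F)F`, is a neutral ring of five atoms: C5, O4, S2, C6 and C1. The formal charges of the starting partner are gone from the drawing, and S2 now has two single bonds, one to O4 and one to C6. In the calculation the reacting atoms form a ring of five atoms at the transition state of every member.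

The members differ at one place only, the group on C1. C5 carries two methyl groups throughout, and C1 carries one hydrogen beside the group that varies. That group is attached directly to an atom of the reacting double bond, and in the product C1 has four different neighbours. The difluoromethyl member is `C[C:5](C)=[CH:1]C(F)F` and the trifluoromethyl member is `C[C:5](C)=[CH:1]C(F)(F)F`. In both, the atom attached to C1 is a saturated carbon with four neighbours, and the two groups differ by one hydrogen exchanged for fluorine. The formyl member is `C[C:5](C)=[CH:1]C=O` and the oxazol-2-yl member is `C[C:5](C)=[CH:1]c1ncco1`. In both of these, the atom attached to C1 is a carbon with three neighbours. In the formyl group that carbon bears a hydrogen and a doubly bonded oxygen. In the oxazol-2-yl group it belongs to a five-membered ring and stands between the ring nitrogen and the ring oxygen.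

The drawings fix the connections and leave the energies open. Three questions follow from that. How high does each barrier stand? Does another quantity change from member to member along with it? And how evenly do the two new bonds develop in each case?

For the energies that follow, barriers are counted from the separated molecules; unless something else is named they are given in electronic energy, in the gas phase, at ωB97M-V/def2-TZVP//B3LYP-D3(BJ)/def2-SVP. Across the four groups on C1, in rising order of the barrier in electronic energy above the separated molecules at ωB97M-V/def2-TZVP//B3LYP-D3(BJ)/def2-SVP in the gas phase: the difluoromethyl member, 16.1 kcal/mol, and the formyl member, 16.4 kcal/mol, and the trifluoromethyl member, 17.0 kcal/mol, about the same; the oxazol-2-yl member, 18.3 kcal/mol. The calculation puts the spread of these values at a range of 2.2 kcal/mol between the lowest and the highest value of the barrier in electronic energy above the separated molecules at ωB97M-V/def2-TZVP//B3LYP-D3(BJ)/def2-SVP in the gas phase in the series. The series also carries a range of 3.2 kcal/mol between the lowest and the highest value of the barrier in electronic energy above the separated molecules at B3LYP-D3(BJ)/def2-SVP in the gas phase in the series.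

Does the reaction energy change along with the barrier? For the closure to the five-membered products, in rising order of the reaction energy in electronic energy between the separate, relaxed molecules of the two sides at ωB97M-V/def2-TZVP//B3LYP-D3(BJ)/def2-SVP in the gas phase: the difluoromethyl member, -39.1 kcal/mol, and the trifluoromethyl member, -38.6 kcal/mol, about the same; the oxazol-2-yl member, -36.4 kcal/mol, and the formyl member, -35.5 kcal/mol, about the same.

The remaining quantities belong to the transition state itself, and for them charges are IAO charges and bond orders are Wiberg bond orders in the IAO basis, at B3LYP-D3(BJ)/def2-SVP. Where on the path does that structure stand? The transition state is early in all four members. Bond orders give this a value for each member: on average the two forming bonds stand at 31% of their change in bond order at the transition state of the difluoromethyl member, and on average the two forming bonds stand at 32% of their change in bond order at the transition state of the trifluoromethyl member. For the two groups attached through a carbon with three neighbours, on average the two forming bonds stand at 33% of their change in bond order at the transition state of the formyl member, and on average the two forming bonds stand at 34% of their change in bond order at the transition state of the oxazol-2-yl member.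

What are the distances across the two forming bonds? The optimised structures have lengths of 2.21 Å for C6-C1 and 2.34 Å for O4-C5 at the transition state of the difluoromethyl member and lengths of 2.23 Å for C6-C1 and 2.27 Å for O4-C5 at the transition state of the trifluoromethyl member. The remaining two structures have lengths of 2.26 Å for C6-C1 and 2.17 Å for O4-C5 at the transition state of the formyl member and lengths of 2.25 Å for C6-C1 and 2.14 Å for O4-C5 at the transition state of the oxazol-2-yl member.

How evenly do the two bonds change within one member? In rising order of the synchronicity at the transition state: the difluoromethyl member, 0.80, and the trifluoromethyl member, 0.85, about the same; the formyl member, 0.96, and the oxazol-2-yl member, 0.97, about the same. In the pair with a three-neighbour carbon on C1, at the transition state of the formyl member, C6-C1 and O4-C5 are about equally far along, and at the transition state of the oxazol-2-yl member, C6-C1 and O4-C5 are about equally far along.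

The charges close the comparison, beginning at the oxygen end of the three-atom partner. There the calculation places -0.75 e on O4 at the transition state of the difluoromethyl member and -0.73 e on O4 at the transition state of the trifluoromethyl member, beside -0.72 e on O4 at the transition state of the formyl member and -0.72 e on O4 at the transition state of the oxazol-2-yl member. The carbon that receives this oxygen bears 0.13 e on C5 at the transition state of the difluoromethyl member and 0.13 e on C5 at the transition state of the trifluoromethyl member, beside 0.14 e on C5 at the transition state of the formyl member and 0.15 e on C5 at the transition state of the oxazol-2-yl member. What of the atom that carries the varied group itself? In rising order of the charge on C1 at the transition state: the trifluoromethyl member, -0.24 e; the formyl member, -0.21 e, and the difluoromethyl member, -0.20 e, and the oxazol-2-yl member, -0.20 e, about the same.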